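Start with the two reactions as drawn. The methyl member is `C[C:2]1=[CH:6][CH:9]=[CH:7]C1.FC[CH:8]=[O:4]>>C[C@@:2]12C[C@@H:7]([CH:9]=[CH:6]1)[C@H:8](CF)[O:4]2`, and the methoxy member runs the same way from the diene `CO[C:2]1=[CH:6][CH:9]=[CH:7]C1`. Each time a five-membered ring with two double bonds meets the aldehyde `[O:4]=[CH:8]CF`, which carries a fluoromethyl group on C8. Two new bonds form: C7-C8 joins a ring carbon to the aldehyde carbon, and C2-O4 joins a ring carbon to the aldehyde oxygen. C8-O4, C2-C6 and C7-C9 each drop to a single bond and C9-C6 rises to a double bond. The one change is the group on C2, methyl in one member and methoxy in the other. It sits directly on an atom that gains a bond, and C7 is the other end of the diene.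

The forecaster reasoned that the aldehyde would be electron-poor and that donation from the diene would carry the reaction. The forecaster judged methyl to be a weak donor and methoxy a strong one. It reasoned that the methoxy group would push electron density onto C7 and would also stabilise positive character building on C2. The forecaster concluded that the methoxy member would have the lower barrier, and it guessed a size for the gap.

Unless something else is named, barriers are counted from the separated molecules and given in electronic energy, in the gas phase, at ωB97M-V/def2-TZVP//B3LYP-D3(BJ)/def2-SVP. The blind forecast that the methoxy member would have the lower barrier holds: the barrier in electronic energy above the separated molecules at ωB97M-V/def2-TZVP//B3LYP-D3(BJ)/def2-SVP in the gas phase for the methoxy member, 11.5 kcal/mol, is lower than that for the methyl member, 14.7 kcal/mol. On the size of the gap, the blind forecast of 4.0 kcal/mol for the gap by which the methoxy member would lie below the other, both barriers taken in electronic energy above the separated molecules at ωB97M-V/def2-TZVP//B3LYP-D3(BJ)/def2-SVP in the gas phase, came out 0.8 kcal/mol too large, which counts as a hit. From methyl to methoxy, the barrier in electronic energy above the separated molecules at ωB97M-V/def2-TZVP//B3LYP-D3(BJ)/def2-SVP in the gas phase of the methoxy member lies 3.2 kcal/mol below that of the methyl member. For comparison, the barrier in electronic energy above the separated molecules at B3LYP-D3(BJ)/def2-SVP in the gas phase for the methyl member, 10.7 kcal/mol, is higher than that for the methoxy member, 7.4 kcal/mol.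

Now the two transition states. In both members the reacting atoms form a ring of six atoms, on the exo path. Bond orders are Wiberg bond orders in the IAO basis, at B3LYP-D3(BJ)/def2-SVP. The group sits on C2. The bond to ask about next is C2-O4. Here C2-O4 at the transition state of the methyl member, 2.18 Å, is shorter than that bond at the transition state of the methoxy member, 2.26 Å. The other new bond is C7-C8, and the overall progress of the two new bonds goes with it. The two members are about the same in the C7-C8 distance and the mean share of their change in bond order that the two forming bonds have made, all at the transition state. Within each member, at the transition state of the methyl member, C2-O4 is less advanced than C7-C8, and C7-C8 is further along than C2-O4 at the transition state of the methoxy member. How evenly do the two new bonds grow? The synchronicity at the transition state of the methyl member, 0.71, is larger than that at the transition state of the methoxy member, 0.59.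

The step ends in a bridged product with oxygen on C2, `C[C@]12C=C[C@H](C1)[C@H](CF)O2` for the methyl member. As for the energy of the whole step, the reaction energy in electronic energy between the separate, relaxed molecules of the two sides at ωB97M-V/def2-TZVP//B3LYP-D3(BJ)/def2-SVP in the gas phase for the methyl member, -16.5 kcal/mol, and that for the methoxy member, -16.8 kcal/mol, are about the same.

How does the C2-O4 distance at the transition state go with the barrier in this pair?

In this pair the lower barrier in electronic energy above the separated molecules at ωB97M-V/def2-TZVP//B3LYP-D3(BJ)/def2-SVP in the gas phase goes with the longer C2-O4 distance at the transition state.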